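Of the two new bonds that close this ring, which one gets moving first, and what does the whole move cost? Start from the drawing: `C[C:5](C#N)=[N+:8]=[N-:2].O=S(=O)(c1ccc(Cl)cc1)[C:1]#[N:4]>>C[C@:5]1(C#N)[N:8]=[N:2][N:4]=[C:1]1S(=O)(=O)c1ccc(Cl)cc1`. As drawn, from left to right, this step is a 1,3-dipolar cycloaddition of a diazo compound to a cyano group. Partner A is `C[C:5](C#N)=[N+:8]=[N-:2]`, which bears N2, C5 and N8, and partner B is `[N:4]#[C:1]S(=O)(=O)c1ccc(Cl)cc1`, which bears C1 and N4.

Read the structures atom by atom. In partner A the carbon C5 carries a methyl group and a cyano group, and it is bonded to N8, which is bonded to N2. N2 is the open end of the diazo group and bears nothing else. In partner B the carbon C1 carries the sulfonyl group with its chlorophenyl ring, and N4 is the bare end of the triple bond. Two bonds must form, C5-C1 and N2-N4, and a five-membered ring closes, built from three atoms of partner A and two of partner B. No atom leaves. As drawn, C5-N8 drops to a single bond, and the triple bond C1-N4 ends as a double bond. C5 ends as a ring carbon with four different neighbours.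

Look at the two joining ends. C5-C1 links two carbons that both carry groups, while N2-N4 links two nitrogens that carry none. Does that difference show up on the way to the ring? Do C5-C1 and N2-N4 grow in step, or does one run ahead? Which partner hands over electrons? And what does it cost to bend each molecule into shape?

By bond order is meant the Wiberg bond order in the IAO basis, by charge the IAO charge, at B3LYP-D3(BJ)/def2-SVP.

Go to the transition state, where the reacting atoms form a ring of five atoms. The optimised structure there has lengths of 1.99 Å for C5-C1 and 2.32 Å for N2-N4 at the transition state. For comparison, the finished ring has C5-C1 measuring 1.52 Å at the product end of the path and N2-N4 measuring 1.48 Å.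

How far has each bond come? C5-C1 has covered 45% of the way to its product bond order at the transition state, while N2-N4 has covered 25% of the way to its product bond order. C5-C1 is further along than N2-N4 at the transition state. As for the sequence, along the path C5-C1 changes before N2-N4. Does the path pause anywhere on the way? The path has a single stage. Where does the saddle point lie between the two ends? The two forming bonds have made 35% of their change in bond order on average at the transition state, and this is an early transition state. Of the bonds already present in the drawing, the saddle point has C5-N8 with a bond order of 1.10 at the transition state, C1-N4 with a bond order of 2.50 and N8-N2 with a bond order of 2.41.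

What moves as the structure crosses the top? It has a single imaginary frequency of 414i cm-1. Of the stretching of the two forming bonds in the imaginary mode, C5-C1 makes up 82%.

Now the electrons. Partner A has given up 0.23 e of charge at the transition state, and partner B has taken up 0.23 e of charge at the transition state. A word on the energies from here on: unless the sentence names something else, read every energy as free energy (low modes after Grimme, 1 atm) at ωB97M-V/def2-TZVP on geometries from B3LYP-D3(BJ)/def2-SVP in the gas phase and every barrier as measured from the complex of the two partners. For the orbitals, the gap from the HOMO of partner B to the LUMO of partner A at B3LYP-D3(BJ)/def2-SVP, 5.6 eV, is larger than the gap from the HOMO of partner A to the LUMO of partner B at B3LYP-D3(BJ)/def2-SVP, 4.2 eV.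

Bending costs something on each side. The electronic distortion energy of partner B at B3LYP-D3(BJ)/def2-SVP in the gas phase, 11.0 kcal/mol, is smaller than that of partner A, 21.1 kcal/mol. Facing those two costs stands an electronic interaction energy of -26.6 kcal/mol between the two distorted partners at the transition state at B3LYP-D3(BJ)/def2-SVP in the gas phase.

How high is the step for a chemist planning it? The climb comes out as a 21.8 kcal/mol barrier in free energy (low modes after Grimme, 1 atm) above the complex of the two partners at ωB97M-V/def2-TZVP//B3LYP-D3(BJ)/def2-SVP in the gas phase. And where does the step end? The calculation gives a -3.7 kcal/mol reaction energy in free energy (low modes after Grimme, 1 atm) between the minima at the two ends of the path at ωB97M-V/def2-TZVP//B3LYP-D3(BJ)/def2-SVP in the gas phase.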